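The forecaster thought first of a four-membered ring that carries both charges. Drawn out, the starting material `C=[C:5]1[C-:1](O)[C@H:6](C)[N@H+:8]1N` has a ring of four atoms, C1, C5, N8 and C6. C1 bears a hydroxy group and the negative formal charge. N8 bears a hydrogen, an amino group and the positive formal charge. C6 carries the methyl group, and C5 carries a methylene group outside the ring. In the open-chain product `C=[C:5](/[C:1](O)=[CH:6]\C)[NH:8]N` both formal charges are gone and the nitrogen is left attached to C5 alone.

One bond of the ring has to go: N8-C6 breaks. In the drawing C1-C6 rises to a double bond.

The forecaster reasoned that the lone pair on C1 would flow toward C6 while N8 would keep the electrons of the departing bond. It reasoned that cancelling separated charges with nothing around the molecule to steady them should release energy. The forecaster expected the opening of the small ring to release still more. It argued that the new double bond would be conjugated with the methylene group at C5 and would be helped by the hydroxy group on C1. In the forecaster's view the protonated nitrogen, with a second nitrogen on it, should leave easily. The forecaster mistakenly thought the electrons on C1 were lined up with the departing bond from the start, when in fact the lone pair points out of the ring plane and that bond lies roughly in it. From all this it expected a transition state reached after only some stretching of the ring bond, and it expected the double bond to develop afterward. It guessed that the barrier should be low.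

Now to the geometry. The calculation gives N8-C6 at 1.53 Å at the reactant end of the path and N8-C6 at 1.83 Å at the transition state. How far has the bonding changed at that point? A word on definitions: the bond orders are of Wiberg's kind, in the IAO basis and the charges are IAO charges, at B3LYP-D3(BJ)/def2-SVP. The calculation gives N8-C6 with a bond order of 0.60 at the transition state, and N8-C6 has covered 32% of the way to its product bond order. The neighbouring bonds of the ring come out as C1-C6 with a bond order of 1.16 and C1-C5 with a bond order of 1.33. The charge on the nitrogen is 0.01 e on N8 at the reactant end of the path and -0.07 e on N8 at the transition state. As for the course of the opening, the path runs in one stage.

Next the energies, with the convention stated once: unless something else is named, an energy here is an electronic energy at ωB97M-V/def2-TZVP on geometries from B3LYP-D3(BJ)/def2-SVP in the gas phase, and a barrier is counted from the minimum at the reactant end of the path. The calculation gives a barrier of 14.9 kcal/mol in electronic energy above the minimum at the reactant end of the path at ωB97M-V/def2-TZVP//B3LYP-D3(BJ)/def2-SVP in the gas phase. For the whole step it gives a reaction energy of -59.6 kcal/mol in electronic energy between the minima at the two ends of the path at ωB97M-V/def2-TZVP//B3LYP-D3(BJ)/def2-SVP in the gas phase.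

The guesses can now be checked one at a time. On the stretched bond: the blind forecast of 1.85 Å for N8-C6 at the transition state came out 0.02 Å too long, which counts as a hit. On the place of the saddle point along the path: the blind forecast that the transition state would be early holds: this is an early transition state. On the height of the climb: the blind forecast of 5.0 kcal/mol for the barrier in electronic energy above the minimum at the reactant end of the path at ωB97M-V/def2-TZVP//B3LYP-D3(BJ)/def2-SVP in the gas phase came out 9.9 kcal/mol too low.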